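`CC(C)/[CH:4]=[S+:1]/[O-:2].CCOC(=O)[C:8]#[CH:7]`

On the sulfine, C4 bears an isopropyl group and one hydrogen and is doubly bonded to S1, which in turn carries O2; the drawing puts a formal positive charge on S1 and a formal negative charge on O2. On the alkyne, C8 bears an ethyl ester group, and C7, the terminal carbon, bears a hydrogen. The two ends of the alkyne are therefore distinct, and so are the two outer atoms of the sulfine unit: C4 is a carbon with an alkyl substituent, O2 a terminal oxygen. The reaction as drawn pairs these ends in one particular way: `CC(C)/[CH:4]=[S+:1]/[O-:2].CCOC(=O)[C:8]#[CH:7]>>CCOC(=O)[C:8]1=[CH:7][O:2][S:1][C@H:4]1C(C)C`

The step drawn here, read from left to right, is a 1,3-dipolar cycloaddition of a sulfine (a thiocarbonyl oxide) to an alkyne.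

The product formula shows which bonds are involved. C4-C8 forms, joining the carbon that bears the isopropyl group to the carbon that bears the ester group. O2-C7 forms, joining the oxygen to the terminal carbon, which keeps its hydrogen. The drawn product holds a ring of five atoms: C8, C7, O2, S1 and C4. C4-S1 drops to a single bond, and C8-C7, drawn triple in the alkyne, stands as a double bond in the ring. The ester group stays on C8 and the isopropyl group stays on C4, which is drawn as a stereocentre in the product. S1-O2 is drawn as a single bond on both sides of the arrow, and the formal charges of the sulfine are absent from the product as drawn.

Three matters remain open, and the drawing settles none of them. How high is the barrier of this step? Where along the path does the transition state lie? And do C4-C8 and O2-C7 change together or one after the other?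

Two conventions apply to everything below. What follows is electronic energy at B3LYP-D3(BJ)/def2-SVP in the gas phase wherever nothing else is named, with each barrier counted from the complex of the two partners. By bond order is meant the Wiberg bond order in the IAO basis, by charge the IAO charge.

At the saddle point, the atoms to look at are the two pairs that are bonded to each other in the ring. 29% into the stretch of the path in which the bonds change, the electronic energy at B3LYP-D3(BJ)/def2-SVP in the gas phase stands at 14.2 kcal/mol above the complex of the two partners; C4-C8 is 2.40 Å long (bond order 0.25), O2-C7 is 1.96 Å long (0.39).

The height of the step comes next. In the calculation the step has a barrier of 14.2 kcal/mol in electronic energy above the complex of the two partners at B3LYP-D3(BJ)/def2-SVP in the gas phase. Beside it stands a barrier of 21.5 kcal/mol in electronic energy above the complex of the two partners at ωB97M-V/def2-TZVP//B3LYP-D3(BJ)/def2-SVP in the gas phase.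

The position of the saddle point is the second matter. The transition state comes at 29% of the stretch of the path in which the bonds change. Judged by how far the bond changes have come, the transition state is early. As for the shape of the profile, the path runs in one stage.

The third matter concerns the two new bonds, taken one at a time. C4-C8 is half changed at 44% of the stretch of the path in which the bonds change, and O2-C7 is half changed at 39% of that stretch.

The same two pairs of atoms deserve a second look on the far side of the saddle point. 76% into the stretch of the path in which the bonds change, the electronic energy at B3LYP-D3(BJ)/def2-SVP in the gas phase stands at 38.9 kcal/mol below the complex of the two partners; C4-C8 is 1.66 Å long (bond order 0.92), O2-C7 is 1.38 Å long (1.05).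

At 76% of that stretch the path is not yet at its end: the energy there lies 27.9 kcal/mol above the minimum at the product end of the path. For the step, the calculation gives a reaction energy in electronic energy between the minima at the two ends of the path at B3LYP-D3(BJ)/def2-SVP in the gas phase that comes to -66.8 kcal/mol. A basis as small as def2-SVP describes oxidised sulfur poorly. With the geometries unchanged, a better level, ωB97M-V/def2-TZVP, gives this step a reaction energy of -56.3 kcal/mol.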